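Here is the step on the board: `O=[c:1]1[o:9][c:6](-c2ccccc2Cl)[n:7][n:8]1C1CC1>>O=[C:1]=[O:9].Clc1ccccc1[C:6]#[N+:7][N-:8]C1CC1`.

Two bonds have to break, C6-O9 and N8-C1, and the drawing shows no new bond between atoms that start apart. The ring as drawn has five atoms, C1, O9, C6, N7 and N8, with an exocyclic oxygen on C1, the cyclopropyl ring on N8 and the chlorophenyl ring on C6. With C6-O9 and N8-C1 broken, C1 leaves with O9 and the exocyclic oxygen as carbon dioxide, and C1-O9 rises to a double bond. The other fragment keeps C6, N7 and N8 as a chain, drawn with a triple bond at C6-N7, a positive charge on N7 and a negative charge on N8. As drawn, from left to right, this step is a loss of carbon dioxide from a 1,3,4-oxadiazol-2(3H)-one to a nitrile imine.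

We take the saddle point and the minima on both sides as optimised at B3LYP-D3(BJ)/def2-SVP, and every other level on our list is a single point on those geometries. How high is this saddle point? How far does that number differ from level to level? Unless something else is named, barriers are counted from the reactant at its lowest located minimum and given in electronic energy, in the gas phase, at B3LYP-D3(BJ)/def2-SVP. For the geometry's own level, the calculation gives a barrier of 51.9 kcal/mol above the reactant at its lowest located minimum, in electronic energy at B3LYP-D3(BJ)/def2-SVP in the gas phase. The first single point on the board brings a barrier of 52.4 kcal/mol above the reactant at its lowest located minimum, in electronic energy at B3LYP/6-31G(d)//B3LYP-D3(BJ)/def2-SVP in the gas phase. Next we write down a barrier of 48.9 kcal/mol above the reactant at its lowest located minimum, in electronic energy at B3LYP-D3(BJ)/def2-TZVP//B3LYP-D3(BJ)/def2-SVP in the gas phase. The third entry is a barrier of 58.0 kcal/mol above the reactant at its lowest located minimum, in electronic energy at PBE0-D3(BJ)/def2-SVP//B3LYP-D3(BJ)/def2-SVP in the gas phase. The fourth entry is a barrier of 58.3 kcal/mol above the reactant at its lowest located minimum, in electronic energy at ωB97M-V/def2-TZVP//B3LYP-D3(BJ)/def2-SVP in the gas phase. Our list closes with a barrier of 55.6 kcal/mol above the reactant at its lowest located minimum, in electronic energy at ωB97X-D/6-311+G(d,p)//B3LYP-D3(BJ)/def2-SVP in the gas phase.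

Now the far end of the path, with carbon dioxide and the chain fragment as separate molecules. Where does that side lie at each level? The geometry's own level yields a 44.0 kcal/mol reaction energy between the separate, relaxed molecules of the two sides, in electronic energy at B3LYP-D3(BJ)/def2-SVP in the gas phase. Then we write down a 41.4 kcal/mol reaction energy between the separate, relaxed molecules of the two sides, in electronic energy at B3LYP/6-31G(d)//B3LYP-D3(BJ)/def2-SVP in the gas phase and a 37.1 kcal/mol reaction energy between the separate, relaxed molecules of the two sides, in electronic energy at B3LYP-D3(BJ)/def2-TZVP//B3LYP-D3(BJ)/def2-SVP in the gas phase. Beside them stand a 52.1 kcal/mol reaction energy between the separate, relaxed molecules of the two sides, in electronic energy at PBE0-D3(BJ)/def2-SVP//B3LYP-D3(BJ)/def2-SVP in the gas phase and a 49.1 kcal/mol reaction energy between the separate, relaxed molecules of the two sides, in electronic energy at ωB97M-V/def2-TZVP//B3LYP-D3(BJ)/def2-SVP in the gas phase. The last entry here is a 44.7 kcal/mol reaction energy between the separate, relaxed molecules of the two sides, in electronic energy at ωB97X-D/6-311+G(d,p)//B3LYP-D3(BJ)/def2-SVP in the gas phase.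

Back to the saddle point, where we hold each level against the geometry's own, in the same order. We start with the first single point. Set against B3LYP-D3(BJ)/def2-SVP, B3LYP/6-31G(d)//B3LYP-D3(BJ)/def2-SVP moves the barrier, counted from the reactant at its lowest located minimum, by 0.5 kcal/mol: the two values count as about the same; both barriers are in electronic energy in the gas phase. For the second entry on the board, set against B3LYP-D3(BJ)/def2-SVP, B3LYP-D3(BJ)/def2-TZVP//B3LYP-D3(BJ)/def2-SVP lowers the barrier, counted from the reactant at its lowest located minimum, by 3.0 kcal/mol; both barriers are in electronic energy in the gas phase. For the third, set against B3LYP-D3(BJ)/def2-SVP, PBE0-D3(BJ)/def2-SVP//B3LYP-D3(BJ)/def2-SVP raises the barrier, counted from the reactant at its lowest located minimum, by 6.1 kcal/mol; both barriers are in electronic energy in the gas phase. For the fourth, set against B3LYP-D3(BJ)/def2-SVP, ωB97M-V/def2-TZVP//B3LYP-D3(BJ)/def2-SVP raises the barrier, counted from the reactant at its lowest located minimum, by 6.4 kcal/mol; both barriers are in electronic energy in the gas phase. And for the last entry on the board, set against B3LYP-D3(BJ)/def2-SVP, ωB97X-D/6-311+G(d,p)//B3LYP-D3(BJ)/def2-SVP raises the barrier, counted from the reactant at its lowest located minimum, by 3.7 kcal/mol; both barriers are in electronic energy in the gas phase.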